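`O=[S@:4]1[O:5][CH2:3][CH:8]=[CH:2][C@@H:6]1c1ncco1`

Which groups sit on the reacting atoms? C6 carries an oxazole ring and a hydrogen, and it is bonded to S4. S4 carries a doubly bonded oxygen and is bonded to O5 in the ring. O5 is bonded to the methylene C3, and C3 is bonded to C8, which shares the ring double bond with C2. C2 is bonded to C6, so six atoms stand in the ring.

What does the step do to this ring? As drawn, the step is `O=[S@:4]1[O:5][CH2:3][CH:8]=[CH:2][C@@H:6]1c1ncco1>>O=[S:4]=[O:5].c1coc(/[CH:6]=[CH:2]/[CH:8]=[CH2:3])n1`. As drawn, from left to right, this step is a retro-hetero-Diels-Alder loss of sulfur dioxide from a sultine to a diene. C6-S4 breaks and C3-O5 breaks. C2-C8 drops to a single bond, while C6-C2 and C8-C3 each rise to a double bond. O5-S4 also rises to a double bond. At the transition state the reacting atoms form a ring of six atoms, on an exo path.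

How high should the barrier be, judging from the structures alone? The forecaster reasoned that sulfur dioxide would leave readily as a stable small molecule. The forecaster judged the carbon-oxygen bond at C3 and the carbon-sulfur bond to be weak. Conjugation between the oxazole ring and the growing C6-C2 double bond should ease the transition state.

And the balance of the whole step? The forecaster reasoned that adding sulfur dioxide to the diene would run downhill in electronic energy because two sigma bonds would replace two pi bonds. The forecaster argued that conjugation in the diene and the stable sulfur fragment should leave the reverse step mildly uphill.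

How high is the barrier in the calculation? Barriers are counted from the reactant at its lowest located minimum; unless something else is named they are given in electronic energy, in the gas phase, at ωB97M-V/def2-TZVP//B3LYP-D3(BJ)/def2-SVP. The saddle point stands at a 23.6 kcal/mol barrier in electronic energy above the reactant at its lowest located minimum at ωB97M-V/def2-TZVP//B3LYP-D3(BJ)/def2-SVP in the gas phase. The blind forecast of 22.0 kcal/mol for the barrier in electronic energy above the reactant at its lowest located minimum at ωB97M-V/def2-TZVP//B3LYP-D3(BJ)/def2-SVP in the gas phase came out 1.6 kcal/mol too low, which counts as a hit.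

What happens with each kind of energy? Zero-point energy is the vibrational energy that a molecule keeps even in its lowest state. With this term included, the saddle point stands at a 22.0 kcal/mol barrier in electronic energy with zero-point energy above the reactant at its lowest located minimum at ωB97M-V/def2-TZVP//B3LYP-D3(BJ)/def2-SVP in the gas phase. Enthalpy gives a 22.2 kcal/mol barrier in enthalpy above the reactant at its lowest located minimum at ωB97M-V/def2-TZVP//B3LYP-D3(BJ)/def2-SVP in the gas phase. Free energy gives a 21.8 kcal/mol barrier in free energy (harmonic, 1 atm) above the reactant at its lowest located minimum at ωB97M-V/def2-TZVP//B3LYP-D3(BJ)/def2-SVP in the gas phase. A separate treatment of the low modes gives a 21.7 kcal/mol barrier in free energy (low modes after Grimme, 1 atm) above the reactant at its lowest located minimum at ωB97M-V/def2-TZVP//B3LYP-D3(BJ)/def2-SVP in the gas phase. A change of standard state gives a 21.8 kcal/mol barrier in free energy (harmonic, 1 M) above the reactant at its lowest located minimum at ωB97M-V/def2-TZVP//B3LYP-D3(BJ)/def2-SVP in the gas phase and a 21.7 kcal/mol barrier in free energy (low modes after Grimme, 1 M) above the reactant at its lowest located minimum at ωB97M-V/def2-TZVP//B3LYP-D3(BJ)/def2-SVP in the gas phase.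

What do other levels make of the same structures? The barrier in electronic energy above the reactant at its lowest located minimum in the gas phase, always with the saddle point and the minima on both sides as optimised at B3LYP-D3(BJ)/def2-SVP, comes to 15.6 kcal/mol at B3LYP-D3(BJ)/def2-SVP, 21.9 kcal/mol at PBE0-D3(BJ)/def2-SVP, 25.2 kcal/mol at ωB97X-D/def2-SVP and 23.6 kcal/mol at ωB97M-V/def2-TZVP. Going from B3LYP-D3(BJ)/def2-SVP to PBE0-D3(BJ)/def2-SVP//B3LYP-D3(BJ)/def2-SVP, in electronic energy in the gas phase, raises the barrier, counted from the reactant at its lowest located minimum, by 6.3 kcal/mol. Going from B3LYP-D3(BJ)/def2-SVP to ωB97X-D/def2-SVP//B3LYP-D3(BJ)/def2-SVP, in electronic energy in the gas phase, raises the barrier, counted from the reactant at its lowest located minimum, by 9.6 kcal/mol.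

Where does the step lead? The path ends with a reaction energy of -0.9 kcal/mol in electronic energy between the minima at the two ends of the path at ωB97M-V/def2-TZVP//B3LYP-D3(BJ)/def2-SVP in the gas phase. The geometry's own level gives a reaction energy of 0.8 kcal/mol in electronic energy between the minima at the two ends of the path at B3LYP-D3(BJ)/def2-SVP in the gas phase. The separated products come to a reaction energy of 2.8 kcal/mol in electronic energy between the separate, relaxed molecules of the two sides at ωB97M-V/def2-TZVP//B3LYP-D3(BJ)/def2-SVP in the gas phase. The blind forecast of 10.0 kcal/mol for the reaction energy in electronic energy between the separate, relaxed molecules of the two sides at ωB97M-V/def2-TZVP//B3LYP-D3(BJ)/def2-SVP in the gas phase came out 7.2 kcal/mol too high.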